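In `CCC[C:1](C)(C)[c:8]1[n:6][o:4][c:7](=O)[o:3]1>>CCC[C:1](C)(C)[N:6]=[C:8]=[O:3].O=[C:7]=[O:4]`, the bond to be made is C1-N6, and the bonds to be broken are C1-C8, N6-O4 and C7-O3. As drawn, from left to right, this step is a loss of carbon dioxide from a dioxazolone to an isocyanate (the Lossen type). The reactant, `CCC[C:1](C)(C)[c:8]1[n:6][o:4][c:7](=O)[o:3]1`, is a single molecule built on a five-membered ring of two carbons, one nitrogen and two oxygens. Read round that ring, the atoms are C8, N6, O4, C7 and O3, with O3 bonded back to C8. C7 also carries a carbonyl oxygen outside the ring. C8 carries the one side chain, attached through C1, and C1 bears two methyl groups and a propyl chain. The product side holds two separate molecules. One is the isocyanate `CCC[C:1](C)(C)[N:6]=[C:8]=[O:3]`, an open chain in which N6 stands between C1 and C8, and O3 stands at the end on C8. The other is carbon dioxide, `O=[C:7]=[O:4]`, made of C7, O4 and the former carbonyl oxygen, with C7 in the middle. C8-O3 rises to a double bond in the isocyanate, and O4-C7 rises to a double bond in carbon dioxide. On the product side C1 has three carbon neighbours and N6, while C8 has N6 and O3 as its two neighbours and no carbon. The geometries come from B3LYP-D3(BJ)/def2-SVP and stay the same at both levels; a reaction energy is the difference between the separate, relaxed molecules of the two sides; electronic energies in the gas phase are used throughout. This step's reaction energy is -39.3 kcal/mol at M06-2X/def2-TZVP and -37.8 kcal/mol at ωB97M-V/def2-TZVP; the shift is +1.5 kcal/mol. Over 256 counted steps of this class, the same change of level shifts the reaction energy by +1.6 kcal/mol in the median, by +1.4 kcal/mol to +1.9 kcal/mol in eight of ten; among those counted, this step lies inside that span. Given a further step of the class, the reaction energy at ωB97M-V/def2-TZVP is estimated as the one at M06-2X/def2-TZVP plus 1.6 kcal/mol; 0.3 kcal/mol is the margin, that span's farthest reach from its median; the margin tells how well the one level can stand in for the other in this class, not how accurate either is. For this step the rule yields -39.3 kcal/mol plus 1.6 kcal/mol, that is -37.7 kcal/mol, against -37.8 kcal/mol at ωB97M-V/def2-TZVP; the difference, 0.1 kcal/mol, is inside the margin.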